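What can be read off the drawing before anything else is asked? Start with `CO[CH2:9][C@@H:3](C#N)[O:7][C:6](C)=[O:5]`. C3 bears the cyano group, one hydrogen and the ester oxygen O7. Its neighbour C9 bears the methoxy group and two hydrogens, and H9 is the one that reacts. O7 is joined to the carbonyl carbon C6, and C6 bears the carbonyl oxygen O5 and a methyl group. O5 and H9 are thus separated by a short chain of atoms within one molecule, with no second reagent involved.

What has to change for this molecule to fall apart? The reaction as drawn for the Z-alkene is `CO[CH2:9][C@@H:3](C#N)[O:7][C:6](C)=[O:5]>>CO/[CH:9]=[CH:3]\C#N.C[C:6](=[O:7])[OH:5]`. H9-C9 breaks, C3-O7 breaks, and H9-O5 forms. C9-C3 rises to a double bond. O7-C6 rises to a double bond, and C6-O5 drops to a single bond. At the transition state, H9, O5, C6, O7, C3 and C9 form a ring of six atoms.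

Where, then, is the fork, if each path makes and breaks these very bonds? The second starting structure is `CO[CH2:9][C@H:3](C#N)[O:7][C:6](C)=[O:5]`, the mirror image of the first, with the opposite handedness at C3. The hand drawn is arbitrary, as either enantiomer can take either path. The paths can therefore be told apart only by name and by their alkene. The E-alkene path gives `CO/C=C/C#N`, with the methoxy and cyano groups on opposite sides of the double bond. The Z-alkene path gives `CO/C=C\C#N`, with those two groups on one side. Each path also gives `CC(=O)O`.

Can the drawing alone say what might separate the two? A forecaster who saw only the structures tried. The forecaster reasoned that neither the thin cyano rod nor the rotatable methoxy group would impose a large penalty on the cis arrangement. The forecaster thought that this arrangement would still bring the lone pairs of the methoxy oxygen close to the cyano nitrogen and its lone pair. The forecaster judged that any compensating conjugation would be only partly developed at the transition state. The forecaster expected that the E-alkene path would have the lower barrier.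

What follows is electronic energy at ωB97M-V/def2-TZVP on geometries from B3LYP-D3(BJ)/def2-SVP in the gas phase, with each barrier counted from the reactant at its lowest located minimum, wherever nothing else is named. On the barriers, the blind forecast that the E-alkene path would have the lower barrier does not hold: the barrier in electronic energy above the reactant at its lowest located minimum at ωB97M-V/def2-TZVP//B3LYP-D3(BJ)/def2-SVP in the gas phase on the E-alkene path, 55.4 kcal/mol, and that on the Z-alkene path, 56.4 kcal/mol, are about the same.

A sceptic should want that gap stated on its own, as a single quantity. The barrier in electronic energy above the reactant at its lowest located minimum at ωB97M-V/def2-TZVP//B3LYP-D3(BJ)/def2-SVP in the gas phase of the Z-alkene path and that of the E-alkene path lie 1.0 kcal/mol apart, which counts as about the same. Can either path be named on that evidence? The E-alkene path and the Z-alkene path lie too close to name a winner.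

The energies leave open what the two saddle points look like, so the structures come next. Any talk of bond progress and charge needs its terms fixed: charges are IAO charges and bond orders are Wiberg bond orders in the IAO basis, at B3LYP-D3(BJ)/def2-SVP. How far along the way from reactant to products does each saddle point stand? The transition state is central in both paths.

Might the two structures still part ways in the distances among the reacting atoms, or in the charges those atoms carry? The two paths are about the same in the H9-O5 distance, the H9-C9 distance, the C3-O7 distance, the charge on H9, the charge on C9, the charge on C3, the charge on O7 and the charge on O5, all at the transition state.

What remains to be checked lies at the far end of each path, where the alkene and the acid have separated. The E-alkene path has a reaction energy of 5.2 kcal/mol in electronic energy between the separate, relaxed molecules of the two sides at ωB97M-V/def2-TZVP//B3LYP-D3(BJ)/def2-SVP in the gas phase on the E-alkene path. The Z-alkene path has a reaction energy of 7.5 kcal/mol in electronic energy between the separate, relaxed molecules of the two sides at ωB97M-V/def2-TZVP//B3LYP-D3(BJ)/def2-SVP in the gas phase on the Z-alkene path. How do the two alkenes compare there? The reaction energy in electronic energy between the separate, relaxed molecules of the two sides at ωB97M-V/def2-TZVP//B3LYP-D3(BJ)/def2-SVP in the gas phase on the Z-alkene path, 7.5 kcal/mol, is higher than that on the E-alkene path, 5.2 kcal/mol.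

One doubt is left: does the comparison of barriers hang on the method chosen for the energies? The barrier in electronic energy above the reactant at its lowest located minimum at B3LYP-D3(BJ)/def2-SVP in the gas phase on the E-alkene path, 49.2 kcal/mol, and that on the Z-alkene path, 49.6 kcal/mol, are about the same.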